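Frontier orbital energies open the account of this step, and they belong to two molecules: partner A is `[BH3-:4][NH2+:6]CCC`, which bears B4, H4, N6 and H6, and partner B is `CC[C:9](=[O:1])C(F)(F)F`, which bears O1 and C9. The calculation places the HOMO of partner A at -7.3 eV at B3LYP-D3(BJ)/def2-SVP and the LUMO of partner A at 0.4 eV at B3LYP-D3(BJ)/def2-SVP. For the second molecule it places the HOMO of partner B at -7.8 eV at B3LYP-D3(BJ)/def2-SVP and the LUMO of partner B at -1.6 eV at B3LYP-D3(BJ)/def2-SVP. Which filled orbital stands nearer to which empty one? The gap from the HOMO of partner B to the LUMO of partner A at B3LYP-D3(BJ)/def2-SVP, 8.2 eV, is larger than the gap from the HOMO of partner A to the LUMO of partner B at B3LYP-D3(BJ)/def2-SVP, 5.7 eV.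

The step as drawn is `CCC[NH2+:6][BH3-:4].CC[C:9](C(F)(F)F)=[O:1]>>CCC[NH:6][BH2:4].CC[C@H:9](C(F)(F)F)[OH:1]`. As drawn, from left to right, this step is a transfer of two hydrogens from an amine borane to a carbonyl group.

The drawing of partner A has a propyl group, H6 and one further hydrogen on N6, and three hydrogens on B4, of which H4 is the one that moves. N6 carries a formal positive charge and B4 a formal negative one. In partner B, C9 bears an ethyl group and a trifluoromethyl group and is doubly bonded to O1. Two new bonds form, H4-C9 and H6-O1, and two bonds break, B4-H4 and H6-N6. C9-O1 drops to a single bond, and the formal charges on N6 and B4 are gone from the drawn products. H4 goes to carbon and H6 goes to oxygen, so each of the two atoms of the carbonyl group receives one hydrogen. What do the four bonds look like at the saddle point? How far has each come, and does charge pass from one partner to the other?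

The saddle point shows 1.45 Å for H6-O1 and 1.39 Å for H4-C9 and 1.11 Å for H6-N6 and 1.37 Å for B4-H4 at the transition state. The two breaking bonds start from H6-N6 measuring 1.02 Å at the reactant end of the path and B4-H4 measuring 1.23 Å. The two forming bonds arrive at H6-O1 measuring 0.97 Å at the product end of the path and H4-C9 measuring 1.11 Å.

For the electronic side of the question, the bond orders are of Wiberg's kind, in the IAO basis and the charges are IAO charges, at B3LYP-D3(BJ)/def2-SVP. Which partner gives electrons? Partner A has given up 0.31 e of charge at the transition state, and partner B has taken up 0.31 e of charge at the transition state. On the forming side, H4-C9 has made 44% of its change in bond order at the transition state, and H6-O1 has made 26% of its change in bond order. On the breaking side, B4-H4 has made 47% of its change in bond order, and H6-N6 has made 25% of its change in bond order. Across the two hydrogens, B4-H4 is further along than H6-N6 at the transition state, and at the transition state, H6-N6 is less advanced than H4-C9. The links between the heavy atoms carry a bond order of 1.40 for C9-O1 at the transition state and a bond order of 0.89 for B4-N6.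

Where between reactants and products does this structure lie? The four forming and breaking bonds have made 35% of their change in bond order on average, and the transition state is early. As for the course of the path, along the path the bonds change in one stage, with a synchronicity of 0.81 at the transition state.

How high is the barrier? Unless something else is named, barriers are counted from the separated molecules and given in electronic energy, in the gas phase, at ωB97X-D/def2-SVP//B3LYP-D3(BJ)/def2-SVP. The calculation gives a barrier of -5.0 kcal/mol at ωB97X-D/def2-SVP//B3LYP-D3(BJ)/def2-SVP in the gas phase, in electronic energy, above the separated molecules. The climb from the complex comes out as a barrier of 7.3 kcal/mol at ωB97X-D/def2-SVP//B3LYP-D3(BJ)/def2-SVP in the gas phase, in electronic energy, above the complex of the two partners. The depth of the complex is no sharp number here: in a double-zeta basis close partners borrow each other's basis functions, and that lowers both the complex and the transition state by a few kcal/mol against the separated molecules. The separated molecules first bind to a complex that lies 12.3 kcal/mol below them; the saddle point lies above that complex and below the separated molecules: hence the minus sign.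

Where does the step end? It closes with a -26.6 kcal/mol reaction energy at ωB97X-D/def2-SVP//B3LYP-D3(BJ)/def2-SVP in the gas phase, in electronic energy, between the separate, relaxed molecules of the two sides.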